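Given the reaction `Clc1ccc([N:4]2[C:10](c3ccccc3)=[CH:9][C:2](=[O:6])[C:3]2=[O:1])cc1>>Clc1ccc(/[N:4]=[C:10](\c2ccccc2)[CH:9]=[C:2]=[O:6])cc1.[C-:3]#[O+:1]` and its isopropyl counterpart starting from `CC(C)[N:4]1[C:3](=[O:1])[C:2](=O)[CH:9]=[C:10]1c1ccccc1`, what does the change of the group on N4 do to the barrier?

Both reactants are five-membered rings. N4 carries the varied group, a 4-chlorophenyl ring in one member and an isopropyl group in the other. N4 is also bonded to C3 and C10. C3 and C2 are the two carbonyl carbons of the ring, and C10 bears a phenyl group. N4-C3 breaks and C3-C2 breaks, and C3 leaves with O1 as carbon monoxide. C9-C10 drops to a single bond, while N4-C10 rises to a double bond, C2-C9 rises to a double bond and C3-O1 rises to a triple bond. The varied group sits directly on an atom that loses a bond.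

The forecaster reasoned that an isopropyl group would leave the lone pair on N4 free for the ring and would keep N4-C3 strong. It reasoned that a 4-chlorophenyl ring would compete for that lone pair and would leave the reactant less stabilized. An aryl ring on N4 should also conjugate with the developing N4-C10 double bond, while an isopropyl group could offer only a weak effect of this kind. The forecaster concluded that the 4-chlorophenyl member would have the lower barrier, and it judged how wide the gap would be.

Barriers are counted from the minimum at the reactant end of the path; unless something else is named they are given in electronic energy, in the gas phase, at ωB97M-V/def2-TZVP//B3LYP-D3(BJ)/def2-SVP. First the direction of the effect. The blind forecast that the 4-chlorophenyl member would have the lower barrier holds: the barrier in electronic energy above the minimum at the reactant end of the path at ωB97M-V/def2-TZVP//B3LYP-D3(BJ)/def2-SVP in the gas phase for the 4-chlorophenyl member, 39.9 kcal/mol, is lower than that for the isopropyl member, 43.2 kcal/mol. As for the size of the effect, the barrier in electronic energy above the minimum at the reactant end of the path at ωB97M-V/def2-TZVP//B3LYP-D3(BJ)/def2-SVP in the gas phase of the 4-chlorophenyl member lies 3.3 kcal/mol below that of the isopropyl member. The blind forecast of 2.5 kcal/mol for the gap by which the 4-chlorophenyl member would lie below the other, both barriers taken in electronic energy above the minimum at the reactant end of the path at ωB97M-V/def2-TZVP//B3LYP-D3(BJ)/def2-SVP in the gas phase, came out 0.8 kcal/mol too small, which counts as a hit.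

Now the transition state of each member. The varied group stands on N4. The bonds to ask about are N4-C3 and then C3-C2. Bond orders are Wiberg bond orders in the IAO basis, at B3LYP-D3(BJ)/def2-SVP. The two members are about the same in the mean share of their change in bond order that the two breaking bonds have made, the share of its change in bond order that N4-C3 has made, the share of its change in bond order that C3-C2 has made and the synchronicity, all at the transition state. For the position along the path, the transition state is late in both members. Where the step ends, the reaction energy in electronic energy between the minima at the two ends of the path at ωB97M-V/def2-TZVP//B3LYP-D3(BJ)/def2-SVP in the gas phase for the isopropyl member, 28.1 kcal/mol, is higher than that for the 4-chlorophenyl member, 24.6 kcal/mol.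

Last, a second pair of barriers. The isopropyl member has a barrier for the isopropyl member of 44.8 kcal/mol in electronic energy above the minimum at the reactant end of the path at B3LYP-D3(BJ)/def2-SVP in the gas phase. The 4-chlorophenyl member has a barrier for the 4-chlorophenyl member of 40.8 kcal/mol in electronic energy above the minimum at the reactant end of the path at B3LYP-D3(BJ)/def2-SVP in the gas phase.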